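Notes to self on this step: `CC[C:4]#[N+:6][O-:5].Fc1cc(F)cc([C:8]#[N:3])c1>>CC[c:4]1[n:6][o:5][c:8](-c2cc(F)cc(F)c2)[n:3]1`. Two bonds have to be made, C4-N3 and O5-C8, and the drawing shows no bond breaking outright. C4-N6 and N3-C8 are drawn triple on the left, and on the right both pairs of atoms stay bonded inside a new ring of five atoms. N6 and O5 stay bonded as well: on the left N6 carries the formal plus charge and O5 the formal minus charge, and on the right neither charge is drawn.

The step drawn here, read from left to right, is a 1,3-dipolar cycloaddition of a nitrile oxide to a cyano group. Partner A is `CC[C:4]#[N+:6][O-:5]`, which bears C4, O5 and N6, and partner B is `[N:3]#[C:8]c1cc(F)cc(F)c1`, which bears N3 and C8.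

Now the neighbours. C4 carries an ethyl group. C8 carries a benzene ring with fluorine on both positions meta to the cyano group. N3 is the bare end of that cyano group, and O5 is the bare end of partner A. Each partner brings two reacting ends, so the ring closes by C4 meeting N3 and O5 meeting C8.

Open questions for later me: how far apart are those atoms at the saddle point, how far has each new bond come, which partner gives electrons, what does it cost to bend each partner into shape, how high is the climb, and where does the step end?

Start with the saddle point itself, a structure with a single imaginary frequency of 412i cm-1. The reacting atoms form a ring of five atoms, with 2.05 Å for C4-N3 and 2.22 Å for O5-C8 at the transition state. For scale, the closed ring has C4-N3 at 1.38 Å at the product end of the path and O5-C8 at 1.34 Å.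

To put numbers on progress, one convention. The charges are IAO charges and the bond orders are of Wiberg's kind, in the IAO basis, at B3LYP-D3(BJ)/def2-SVP. The two new bonds have a C4-N3 bond order of 0.30 at the transition state and an O5-C8 bond order of 0.23. Alongside them, the drawn triple bonds carry a C4-N6 bond order of 2.15 and an N3-C8 bond order of 2.55. As a share of the whole change, the two forming bonds have made 22% of their change in bond order on average. This is an early transition state. The path has a single stage, with a synchronicity of 0.89 at the transition state.

Which partner gives electrons? Look at the charge on each molecule as a whole. Partner A has given up 0.03 e of charge at the transition state, and partner B has taken up 0.03 e of charge at the transition state. For the two pairings of frontier orbitals, the gap from the HOMO of partner B to the LUMO of partner A at B3LYP-D3(BJ)/def2-SVP, 8.3 eV, is larger than the gap from the HOMO of partner A to the LUMO of partner B at B3LYP-D3(BJ)/def2-SVP, 4.7 eV.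

Now the energies. The setting, unless another is named: electronic energy, ωB97M-V/def2-TZVP//B3LYP-D3(BJ)/def2-SVP, the gas phase, with a barrier measured from the complex of the two partners. For the climb, the calculation gives a 19.0 kcal/mol barrier at ωB97M-V/def2-TZVP//B3LYP-D3(BJ)/def2-SVP in the gas phase, in electronic energy, above the complex of the two partners.

What does bending each partner cost? The electronic distortion energy of partner A at B3LYP-D3(BJ)/def2-SVP in the gas phase, 21.6 kcal/mol, is larger than that of partner B, 5.2 kcal/mol. The 21.6 kcal/mol of electronic energy to distort partner A, the 5.2 kcal/mol of electronic energy to distort partner B and the electronic interaction energy of -18.4 kcal/mol between them add up to the barrier of 8.4 kcal/mol in electronic energy above the separated molecules at B3LYP-D3(BJ)/def2-SVP in the gas phase.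

Where does the step end? In the calculation it closes with a reaction energy of -54.9 kcal/mol at ωB97M-V/def2-TZVP//B3LYP-D3(BJ)/def2-SVP in the gas phase, in electronic energy, between the minima at the two ends of the path.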